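Let us start at the reactant end of the path, where every bond stands as drawn. Here is the whole step, with labels on the reacting atoms: `C[Si:6]Cl.C[SiH:3](C)Cc1ccccc1>>C[Si@H:6](Cl)[Si:3](C)(C)Cc1ccccc1`. As drawn, from left to right, this step is an insertion of a silylene into the Si-H bond of a hydrosilane. The silylene in this step bears a chlorine atom on its silicon.

Take the left side of the arrow atom by atom. The silicon Si6 carries one methyl group and one chlorine atom, and nothing else, so it has two substituents. The silicon Si3 belongs to the other molecule and carries four: two methyl groups, a benzyl group and the hydrogen H3. The benzyl group holds a six-membered ring, and you find that ring unchanged on both sides of the arrow. Now take the right side. Si6 carries four substituents: its methyl group, its chlorine atom, the former H3 and Si3. Si3 keeps its two methyl groups and its benzyl group, and H3 has left it. Read the two sides against each other and you have the list of changes. Si6-Si3 forms. Si6-H3 forms. Si3-H3 breaks. That makes two new bonds on Si6 and one bond lost from Si3. No bond to carbon or chlorine stands on that list.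

Two conventions come next. For the energies, unless something else is named, barriers are counted from the complex of the two partners and given in electronic energy, in the gas phase, at B3LYP-D3(BJ)/def2-SVP. For the bonds, by bond order is meant the Wiberg bond order in the IAO basis.

Now put your eye on Si6, Si3 and H3, the three atoms of that list. 26% into the stretch of the path in which the bonds change, the electronic energy at B3LYP-D3(BJ)/def2-SVP in the gas phase stands at 6.1 kcal/mol above the complex of the two partners; Si6-Si3 is 2.80 Å long (bond order 0.22), Si6-H3 is 1.75 Å long (0.35), Si3-H3 is 1.54 Å long (0.58).

Where does the transition state lie on this stretch? 59% of the stretch of the path in which the bonds change lies before the transition state. And how far have the three bonds come there, by bond order? The three forming and breaking bonds have made 53% of their change in bond order at the transition state, on average: by that measure (under 40% early, over 60% late) it is central; where it lies on the way, in per cent of the stretch, is another measure. How high is the transition state? The calculation gives a barrier that comes to 11.9 kcal/mol in electronic energy above the complex of the two partners at B3LYP-D3(BJ)/def2-SVP in the gas phase. Beside it stands a barrier that comes to 8.6 kcal/mol in electronic energy above the complex of the two partners at ωB97M-V/def2-TZVP//B3LYP-D3(BJ)/def2-SVP in the gas phase. Along the path the bonds change in one stage.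

Now look at Si3-H3 once more, and at Si6-Si3 and Si6-H3. 100% into the stretch of the path in which the bonds change, the electronic energy at B3LYP-D3(BJ)/def2-SVP in the gas phase stands at 3.2 kcal/mol below the complex of the two partners; Si6-Si3 is 2.33 Å long (bond order 0.89), Si6-H3 is 1.52 Å long (0.86), Si3-H3 is 2.39 Å long (0.03). The point at 100% of that stretch is not the path's end: its energy stands 31.6 kcal/mol above the minimum at the product end of the path. The step as a whole comes with a -34.8 kcal/mol reaction energy in electronic energy between the minima at the two ends of the path at B3LYP-D3(BJ)/def2-SVP in the gas phase.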